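`CC(C)[C:8]([C:1]1=[C:3]([CH3:4])CCC1)=[O:6]>>CC(C)/[C:8](=[C:1]1\CCC[C:3]1=[CH2:4])[OH:6]`

`N#Cc1cccc([C:8]([C:1]2=[C:3]([CH3:4])CCC2)=[O:6])c1>>N#Cc1cccc(/[C:8](=[C:1]2\CCC[C:3]2=[CH2:4])[OH:6])c1`

The two reactions shown share their class: either one, taken from left to right as drawn, is a [1,5] sigmatropic shift of hydrogen from a methyl group, cis to the carbonyl group, to the oxygen of an enone or enal, giving a dienol.

The single change between the two structures is the group on C8: an isopropyl group in the isopropyl member, a 3-cyanophenyl group in the 3-cyanophenyl member. On the left-hand side of each reaction stands a ketone, with C8 bearing the carbonyl oxygen O6 and bonded to C1 of a five-membered ring. C1 and C3 are the two ring atoms joined by the ring's double bond, and C3 carries the methyl group whose carbon is C4 and which holds H4. On the right-hand side stands a dienol, with the former H4 on O6 as part of a hydroxyl group and C4 as a methylene end on C3. In both members, H4-O6 forms and H4-C4 breaks. C4-C3 and C1-C8 each rise to a double bond; C3-C1 and C8-O6 each drop to a single bond. On each side the changed group stands directly on C8, an atom whose bonds change, and next to C1 and O6. The isopropyl group is bonded to C8 through its central carbon, the 3-cyanophenyl group through a ring carbon. The cyano group stands two ring positions away from that ring carbon, further off from the atoms whose bonds change.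

Lower means more negative or less positive, and a lower member is named only where the two differ by more than 1.0 kcal/mol; the structures of reactants and products were optimised once, in the gas phase, and both media use them; either member's reaction energy is a difference between the reactant and the product, each at its lowest located minimum: right-hand side less left-hand side; the reaction energies compared are electronic ones, from the single level B3LYP-D3(BJ)/def2-SVP.

The isopropyl member's reaction energy in the gas phase amounts to 13.4 kcal/mol, the 3-cyanophenyl member's to 12.3 kcal/mol: a difference of 1.1 kcal/mol, and the 3-cyanophenyl member lies lower.

In a conductor-like polarizable continuum model of acetonitrile the reaction energy of the isopropyl member is 14.6 kcal/mol and that of the 3-cyanophenyl member 13.2 kcal/mol, so that the 3-cyanophenyl member lies 1.4 kcal/mol lower.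

On paper, the 3-cyanophenyl member's reaction forwards and the isopropyl member's backwards add up to an exchange, whose energy is the 3-cyanophenyl member's reaction energy less the isopropyl member's.

Putting the conductor-like model of acetonitrile in place of the gas phase shifts the isopropyl member's reaction energy by +1.2 kcal/mol and the 3-cyanophenyl member's by +0.9 kcal/mol: the difference goes from -1.1 kcal/mol to -1.4 kcal/mol, a change of 0.3 kcal/mol.

Within the class (148 counted pairs from 120 reactions), signs aside, the median is 1.1 kcal/mol for a reaction energy's shift and 0.3 kcal/mol for a difference's change, and 0.7 kcal/mol bounds the change in eight pairs out of ten; a lower member can be named in the gas phase in 89 pairs: in the conductor-like model of acetonitrile the same member is lower in 85, the other in none, and the call is too close in 4; the pairs counted for the class include this pair.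

If a further pair from the class is to be judged, take the difference as it stands in the gas phase and use that value in the conductor-like model of acetonitrile: eight pairs out of ten stay within 0.7 kcal/mol; the lower member stays the lower in 85 of 89 pairs that can be ranked; one reaction energy alone shifts by 1.1 kcal/mol in the median, at least double the 0.3 kcal/mol of a difference; the accuracy of the continuum model is not what these counts test.

For this pair the rule is off by 0.3 kcal/mol, a miss within the 0.7 kcal/mol that covers eight pairs in ten; in the gas phase as in the conductor-like model of acetonitrile, the lower reaction energy belongs to the 3-cyanophenyl member.

How often such an estimate holds was counted on some computed cases of the class; for further cases it may hold less often.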